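Which end of the alkene carries the shorter new bond at the transition state? Let us put the step on the board: `c1ccoc1/[CH:9]=[CH:7]/C(=O)c1ccc(OC[C@H]2SC2)cc1.[CH:6]1C[CH:2]=[CH:8][CH:4]=1.FC(F)(c1cc(cc(c1)C(F)(F)F)NC(=S)Nc1cc(cc(c1)C(F)(F)F)C(F)(F)F)F>>o1c([C@@H:9]2[C@H:7]([C@H:2]3[CH:8]=[CH:4][C@@H:6]2C3)C(c2ccc(OC[C@H]3SC3)cc2)=O)ccc1.C(Nc1cc(cc(C(F)(F)F)c1)C(F)(F)F)(=S)Nc1cc(cc(c1)C(F)(F)F)C(F)(F)F`

Read left to right, the step is a Diels-Alder reaction of an unsaturated carbonyl compound with a thiourea beside it.

We begin with the left side. In the substrate, C7 and C9 are the alkene carbons. C7 is bonded to the carbonyl carbon, and the carbonyl group in turn bears an aryl ring with an ether chain ending in a three-membered ring with sulfur. C9 carries the furan ring. In the cyclopentadiene, C6-C4 and C8-C2 are the double bonds, C4-C8 is the single bond between them, and a methylene group links C6 to C2. The diaryl thiourea stands on both sides of the arrow, drawn unchanged, and its aryl rings bear trifluoromethyl groups.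

Now the right side. C9-C6 forms, and C7-C2 forms. C7-C9 becomes a single bond. C6-C4 and C8-C2 drop to single bonds as well, and C4-C8 becomes double. In the product, the methylene group bridges C6 and C2.

That leaves us with open questions. Are the new bonds equal in length at the transition state? What bond orders do we find there? How high is the barrier, and what energy does the whole step release or cost? Energies and coordinates stem from OrbMol v2, a neural network potential. The potential stands in for ωB97M-V with def2-TZVPD. Geometries and energies both include a correction from a small network taught on related steps at the potential's target DFT level.

In the computed saddle point, C9-C6 at the saddle point, 2.05 Å, is shorter than C7-C2, 2.39 Å. For comparison, we write up a C9-C6 distance of 1.57 Å in the path's last minimum and a C7-C2 distance of 1.57 Å at the end of the path.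

Before we go on, GFN2-xTB supplied the bond orders, of Wiberg's kind. The new bonds show C9-C6 with a bond order of 0.40 at the transition state and C7-C2 with a bond order of 0.21. In the substrate's alkene we read C7-C9 with a bond order of 1.36. In the ring of the cyclopentadiene we read C6-C4 with a bond order of 1.40, C4-C8 with a bond order of 1.40 and C8-C2 with a bond order of 1.50.

We turn to the energies, and for these, gas-phase electronic energy is meant, measured from the path's first minimum; at the start of the path the molecules form a single complex. For this step the calculation finds an activation barrier of 16.2 kcal/mol. On the board beside it we write a -21.5 kcal/mol reaction energy from start to end of the path, with the products still together as one complex. One arrangement and conformer of the partners was followed, and a lower one may exist. The drawing leaves out a hydrogen bond from a hydrogen on nitrogen of the diaryl thiourea to a carbonyl oxygen, present at all three points. A hydrogen bond that is not drawn joins another hydrogen on nitrogen of the diaryl thiourea to a carbonyl oxygen of the substrate at the start and at the saddle point.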